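Two bonds have to be made in `O=[N+]([O-])/[CH:4]=[CH:6]/[CH:1]=[CH2:7].C[C:3](C(=O)C(F)(F)F)=[CH2:9]>>C[C@:3]1(C(=O)C(F)(F)F)[C@@H:4]([N+](=O)[O-])[CH:6]=[CH:1][CH2:7][CH2:9]1`: C7-C9 and C4-C3. No bond breaks in the drawing. C9-C3 drops to a single bond, C7-C1 drops to a single bond, C6-C4 drops to a single bond, and C1-C6 rises to a double bond. C4 carries the nitro group, while C3 carries a methyl group and the trifluoroacetyl group. The product has a six-membered ring of C3, C4, C6, C1, C7 and C9. As drawn, from left to right, this step is a Diels-Alder reaction.

Where do the structures come from? The saddle point and the minima on both sides were optimised at B3LYP-D3(BJ)/def2-SVP, in the gas phase. At the saddle point the reacting atoms form a ring of six atoms, and the arrangement is endo, with the trifluoroacetyl carbonyl group s-cis to the reacting C9-C3 double bond. Every other level named below is a single point on those structures.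

How high is the barrier at the level that found these structures? Unless something else is named, barriers are counted from the separated molecules and given in electronic energy, in the gas phase, at B3LYP-D3(BJ)/def2-SVP. The step has a barrier of 6.9 kcal/mol above the separated molecules, in electronic energy at B3LYP-D3(BJ)/def2-SVP in the gas phase.

What do the other levels give for that barrier, taken one after another? The first single point gives a barrier of 7.0 kcal/mol above the separated molecules, in electronic energy at B3LYP-D3(BJ)/6-31G(d)//B3LYP-D3(BJ)/def2-SVP in the gas phase. The second has a barrier of 10.6 kcal/mol above the separated molecules, in electronic energy at M06-2X/6-31G(d)//B3LYP-D3(BJ)/def2-SVP in the gas phase. The third comes out with a barrier of 15.6 kcal/mol above the separated molecules, in electronic energy at M06-2X/def2-TZVP//B3LYP-D3(BJ)/def2-SVP in the gas phase. The fourth comes to a barrier of 5.5 kcal/mol above the separated molecules, in electronic energy at PBE0-D3(BJ)/def2-SVP//B3LYP-D3(BJ)/def2-SVP in the gas phase.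

How much energy separates the two sides of the step, level by level? The level of the geometry yields a reaction energy of -41.8 kcal/mol between the separate, relaxed molecules of the two sides, in electronic energy at B3LYP-D3(BJ)/def2-SVP in the gas phase. The first single point gives a reaction energy of -40.5 kcal/mol between the separate, relaxed molecules of the two sides, in electronic energy at B3LYP-D3(BJ)/6-31G(d)//B3LYP-D3(BJ)/def2-SVP in the gas phase. The second has a reaction energy of -48.4 kcal/mol between the separate, relaxed molecules of the two sides, in electronic energy at M06-2X/6-31G(d)//B3LYP-D3(BJ)/def2-SVP in the gas phase. The third comes out with a reaction energy of -40.2 kcal/mol between the separate, relaxed molecules of the two sides, in electronic energy at M06-2X/def2-TZVP//B3LYP-D3(BJ)/def2-SVP in the gas phase. The fourth comes to a reaction energy of -51.8 kcal/mol between the separate, relaxed molecules of the two sides, in electronic energy at PBE0-D3(BJ)/def2-SVP//B3LYP-D3(BJ)/def2-SVP in the gas phase.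

How far does each barrier stand from the value at the level of the geometry? For the first single point, with B3LYP-D3(BJ)/def2-SVP as the reference, B3LYP-D3(BJ)/6-31G(d)//B3LYP-D3(BJ)/def2-SVP moves the barrier, counted from the separated molecules, by no more than 0.1 kcal/mol, in electronic energy in the gas phase: the two values count as about the same. For the second, with B3LYP-D3(BJ)/def2-SVP as the reference, M06-2X/6-31G(d)//B3LYP-D3(BJ)/def2-SVP gives a barrier, counted from the separated molecules, that is 3.7 kcal/mol higher, in electronic energy in the gas phase. For the third, with B3LYP-D3(BJ)/def2-SVP as the reference, M06-2X/def2-TZVP//B3LYP-D3(BJ)/def2-SVP gives a barrier, counted from the separated molecules, that is 8.7 kcal/mol higher, in electronic energy in the gas phase. For the fourth, with B3LYP-D3(BJ)/def2-SVP as the reference, PBE0-D3(BJ)/def2-SVP//B3LYP-D3(BJ)/def2-SVP gives a barrier, counted from the separated molecules, that is 1.4 kcal/mol lower, in electronic energy in the gas phase.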